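How high a barrier separates an aryl radical from its own allyl group? The step as drawn is `c1c(C(=O)Cc2ccc(C)c([c:9]2)N(C[CH:6]=[CH2:1])C(c2ccc(O)cc2)=O)cccc1N(C)C>>C1[C@H:6]([c:9]2c(c(C)ccc2CC(=O)c2cc(ccc2)N(C)C)N1C(=O)c1ccc(O)cc1)[CH2:1]`. As drawn, the step is an attack of an aryl radical on an allyl group that makes a five-membered ring.

C9 is the ring carbon that bears the radical. It stands between two ring carbons: one carries the nitrogen, the other a methylene group joined to a ketone carbonyl, which in turn bears a dimethylaminophenyl group. The nitrogen carries a hydroxybenzoyl group and the allyl group, whose methylene carbon links it to C6. One bond forms, C6-C9. None is drawn as breaking. C1-C6 becomes single, and in the product C1 is the terminal methylene carbon that bears the radical.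

How long is the forming bond at the transition state? And how does C1-C6 there stand beside the same bond on either side of the step? The double bond of the allyl group shows C1-C6 measuring 1.32 Å in the path's first minimum. The calculation shows a C6-C9 length of 2.34 Å at the saddle, with C1-C6 at 1.34 Å in the transition structure. For comparison, the two bonds appear as C6-C9 measuring 1.53 Å at the path's end and C1-C6 measuring 1.48 Å in the path's last minimum.

What remains is the energy. For all that comes now, the scale is gas-phase electronic energy, from the minimum on the reactant side. A neural network potential named OrbMol v2 gave the energies and geometries. The ring closure has a 3.0 kcal/mol barrier. Where does the step finish in energy? The calculation places it at a -33.6 kcal/mol reaction energy from the first minimum to the last. The path was traced from a single starting conformer. The potential imitates ωB97M-V in def2-TZVPD.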